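How do I read this ketene and the ring it turns into, atom by atom?

Start with the drawing, `COC(=O)[C:2](/[CH:1]=[CH:8]\[CH:6]=[CH2:9])=[C:5]=O>>COC(=O)[C:2]1=[CH:1][CH:8]=[CH:6][CH2:9][C:5]1=O`: on the left, C2 carries the methyl ester group and is doubly bonded to C5, the ketene carbon, which is doubly bonded in its turn to an oxygen.

As drawn, from left to right, this step is a six-electron ring closure of a dienylketene to a cyclohexa-2,4-dienone.

The left side is one open-chain molecule, and C2 also carries its chain of four carbons, C1, C8, C6 and C9, with one double bond between C1 and C8 and another between C6 and C9. The double bond between C1 and C8 is drawn cis, with C2 and C6 on one side of it. C9 is a methylene end, with two hydrogens on it. The right side is one cyclic molecule, a six-membered ring of C2, C1, C8, C6, C9 and C5. The one new bond is C5-C9, joining the ketene carbon to the methylene end. No pair of atoms bonded on the left stands unbonded on the right. C5-C2 drops to a single bond, and so do C1-C8 and C6-C9. C2-C1 rises to a double bond, and so does C8-C6. On the right, C5 is a ring ketone carbon and C9 a ring methylene.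

Energies, geometries and harmonic frequencies alike come from B3LYP-D3(BJ)/def2-SVP, gas phase; the class is one in which one molecule becomes another; the two reaction energies told here are taken between the reactant and the product, each at its lowest located minimum, as the product side's energy less the reactant side's. For this step the calculation gives a reaction energy of -20.2 kcal/mol in electronic energy and of -18.5 kcal/mol with zero-point energy: its correction is +1.7 kcal/mol. Every vibration keeps some energy even at absolute zero, its zero-point energy; the number of molecules stays the same, so no free motion is traded for vibration: the correction comes from vibrations that have grown stiffer or softer. Across all classes, over 14,077 computed steps in which one molecule becomes another (none larger than 26 non-hydrogen atoms), the corrections centre on a median of 0.0 kcal/mol, with four in five between -0.9 kcal/mol and +1.8 kcal/mol; where no class is known, nothing is added to the electronic reaction energy; keep a margin of 1.8 kcal/mol. Among 127 counted steps of this class the median correction is +1.8 kcal/mol; +1.6 kcal/mol to +2.3 kcal/mol holds four in five; this step's own correction lies inside that range. The reaction energy with zero-point energy of a further step of this class is estimated by its electronic reaction energy plus 1.8 kcal/mol, the margin being 0.5 kcal/mol, that range's farthest reach from its median; both margins are on the correction between the two kinds of energy, neither on the level's own error. Worked on this step, the rule by the count of molecules keeps -20.2 kcal/mol; computed: -18.5 kcal/mol; 1.7 kcal/mol apart, inside the count's margin of 1.8 kcal/mol. With the class's median instead, -20.2 kcal/mol plus 1.8 kcal/mol makes -18.4 kcal/mol, 0.1 kcal/mol away from the computed -18.5 kcal/mol, inside the class's margin of 0.5 kcal/mol; the nearer estimate is the class's.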